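A sceptic asks what is drawn, and the answer is this step: `CCOC(=O)C1=C(c2ccc(Cl)c(Cl)c2)CC[N@+:9]([CH2:1][CH:6]=[CH2:8])([O-:2])C1>>C1C[N:9]([O:2][CH2:8][CH:6]=[CH2:1])CC(C(OCC)=O)=C1c1cc(c(Cl)cc1)Cl`. In kind, the step is a [2,3]-sigmatropic shift of an N-allyl amine oxide.

The forecaster thought at once of the charge-separated dipole between nitrogen and oxygen. It reasoned that this dipole would be neutralised. It also reasoned that a weak polarised bond from the cationic nitrogen to carbon would give way to a carbon-oxygen bond. The step should therefore be clearly exothermic, and the forecaster judged the transition state to be fairly early.

What, then, has to be known about the height of the climb? The forecaster reasoned that the less polar transition state should be helped in the gas phase. It argued that a real bond to nitrogen would have to be stretched, so a barrier should remain. The forecaster judged the ring and its ester and dichlorophenyl groups to be remote. It expected their slight effects on the nitrogen and the oxygen to cancel largely.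

Which bonds need watching? As drawn, C8-O2 forms and C1-N9 breaks, while C8-C6 falls to a single bond and C6-C1 becomes a double bond. The forecaster pictured the cationic nitrogen as a good leaving partner, and it expected C1-N9 to stretch on those terms. The forming C8-O2 bond should stay long in an early transition state.

Now for the numbers, and for what stands behind them. OrbMol v2 (a neural network potential) yielded both geometries and energies. Gas-phase electronic energy is meant, counted from the reactant-side minimum.

What does the step give overall? The calculation assigns it a reaction energy of -11.7 kcal/mol from one end of the path to the other.

How high is the climb? The answer is a 22.6 kcal/mol barrier. The blind guess of 18.0 kcal/mol for the barrier proved 4.6 kcal/mol too low. The path was traced from one starting conformer.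

How far have the bonds changed at the transition state? A term needs fixing here: the Wiberg bond orders are those of GFN2-xTB. The computed structure has a C8-O2 bond order of 0.47 at the transition state and a C1-N9 bond order of 0.38.

And what of the carbon frame between those two bonds? There the computation finds a C6-C1 bond order of 1.47 and a C8-C6 bond order of 1.41. Taken together, the bond orders put the transition state later than the fairly early one that was forecast.

Bond orders leave the lengths open, so each length has to be asked for on its own. For the breaking bond, the reactant has a C1-N9 length of 1.51 Å at the path's start. The saddle point has C1-N9 at 1.95 Å in the transition structure. The forecast of 2.00 Å for C1-N9 came out 0.05 Å too long.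

What about the forming bond? The product has C8-O2 at 1.42 Å at the product end. The saddle point has C8-O2 at 1.90 Å in the transition state. The forecast of 2.10 Å for C8-O2 came out 0.20 Å too long. The potential imitates ωB97M-V/def2-TZVPD. To match DFT on similar steps, the energy of the saddle point was lowered by three tenths of a kcal/mol.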